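`O=[C:5]=[CH:1]Cl.COc1ccccc1[CH:6]=[O:3]>>COc1ccccc1[C@@H:6]1[C@@H:1](Cl)[C:5](=O)[O:3]1`

`O=[C:5]=[CH:1]Cl.FC(F)(F)c1cccc([CH:6]=[O:3])c1>>O=[C:5]1[C@H:1](Cl)[C@@H:6](c2cccc(C(F)(F)F)c2)[O:3]1`

The pair shown is made of two reactions of a single class: from left to right as drawn, a [2+2] cycloaddition of a ketene with a carbonyl compound to a beta-lactone each time.

Both reactions have one molecule in common on the left-hand side: chloroketene, in which C1 bears chlorine and hydrogen and is double-bonded to C5, and C5 is double-bonded to its oxygen. The second molecule on that side is an aldehyde, whose carbonyl carbon C6 bears hydrogen and a benzene ring and is double-bonded to O3. The right-hand side of each reaction is a single molecule, a beta-lactone with a four-membered ring. The atoms of that ring are C1, C5, O3 and C6. The right-hand side has two bonds that the left-hand side lacks: C1-C6 forms, and C5-O3 forms. On the same side, C1-C5 drops to a single bond, and C6-O3 drops to a single bond. The one group that changes from member to member is the aryl group, which is bound directly to C6 on both sides of each reaction. In the 2-methoxyphenyl member, the methoxy group stands on the ring carbon next to the one bound to C6. In the 3-(trifluoromethyl)phenyl member, the trifluoromethyl group stands with one ring carbon between it and the ring carbon bound to C6.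

The four numbers rest on the structures optimised in the gas phase; the level B3LYP-D3(BJ)/def2-SVP and electronic energy are common to the four reaction energies; right-hand side less left-hand side, taken between the separate, relaxed molecules of the two sides: that is either member's reaction energy; lower means further towards the negative; at 1.0 kcal/mol or less apart, two reaction energies are too close to call. The 2-methoxyphenyl member has a reaction energy of -35.0 kcal/mol in the gas phase, the 3-(trifluoromethyl)phenyl member one of -33.1 kcal/mol, so that the 2-methoxyphenyl member lies 1.9 kcal/mol lower. The reaction energies in a conductor-like polarizable continuum model of acetonitrile are -34.3 kcal/mol (the 2-methoxyphenyl member) and -33.4 kcal/mol (the 3-(trifluoromethyl)phenyl member); with a difference of 0.9 kcal/mol no lower member is named. Run the 3-(trifluoromethyl)phenyl member's reaction forwards and the 2-methoxyphenyl member's backwards, on paper: the energy of that exchange is the 3-(trifluoromethyl)phenyl member's reaction energy less the 2-methoxyphenyl member's. The shifts from the gas phase to the conductor-like model of acetonitrile are +0.7 kcal/mol (the 2-methoxyphenyl member) and -0.3 kcal/mol (the 3-(trifluoromethyl)phenyl member); the difference was +1.9 kcal/mol and becomes +0.9 kcal/mol: a change of 1.0 kcal/mol. Within the class (461 counted pairs from 357 reactions), this change of medium shifts a reaction energy by 0.5 kcal/mol and the difference within a pair by 0.3 kcal/mol, median sizes; in eight pairs out of ten the difference changes by at most 0.8 kcal/mol; a lower member is named in the gas phase in 393 pairs; in the conductor-like model of acetonitrile that member stays lower in 383, gives way in none, and the call is too close in 10; that count includes this pair. For one more pair from the class, take the difference in the conductor-like model of acetonitrile to be its value in the gas phase: within 0.8 kcal/mol of that value eight times out of ten; the lower member stays the lower in 383 of 393 pairs that can be ranked; for a single reaction energy the median shift is 0.5 kcal/mol, above the difference's 0.3 kcal/mol yet under two times that; what is measured is the change of medium, not the error of the continuum model. The rule, applied to this pair, misses by 1.0 kcal/mol, outside the 0.8 kcal/mol allowed; the 2-methoxyphenyl member lies lower in the gas phase, while in the conductor-like model of acetonitrile no lower member can be named.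

How often such an estimate holds was counted on some computed cases of the class; for further cases it may hold less often.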